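`C[C:5]1=[CH:9][C:4](=O)[C@@:2]1(C)c1cccnc1`

Let me look at what is drawn. The core is a four-membered ring. C2 carries a methyl group and a pyridine ring, and it has no hydrogen. Next to it sits C4, the carbonyl carbon. C5, the other neighbour of C2, carries a methyl group and a double bond to C9. C9 carries one hydrogen and is joined to C4.

I write the step down as drawn: `C[C:5]1=[CH:9][C:4](=O)[C@@:2]1(C)c1cccnc1>>C/[C:5]([CH:9]=[C:4]=O)=[C:2](/C)c1cccnc1`. Reading across, C4-C2 breaks. C4-C9 rises to a double bond. C5-C2 rises to a double bond. C9-C5 drops to a single bond. The oxygen stays on C4, and the ring is gone.

As drawn, from left to right, this step is an electrocyclic ring opening of a cyclobutenone to a vinylketene.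

Before any number, I set down what a forecaster reasoned from these structures alone. The forecaster reasoned that a quaternary C2 would weaken the breaking bond. The forecaster argued that the pyridine ring would come into conjugation with the new double bond at C2. The transition state should therefore sit below that of an unsubstituted cyclobutenone. For the barrier it expected a value somewhat below that of the parent. The forecaster assumed that the parent opening would be close to thermoneutral. The forecaster pictured an extended conjugated path from the pyridine ring through the new alkene into the ketene. That path should tip the balance slightly downhill.

Now I need an energy. Energies are given in electronic energy at ωB97M-V/def2-TZVP//B3LYP-D3(BJ)/def2-SVP in the gas phase, unless something else is named, and a barrier is counted from the minimum at the reactant end of the path. For the climb to the saddle point, the calculation finds a barrier in electronic energy above the minimum at the reactant end of the path at ωB97M-V/def2-TZVP//B3LYP-D3(BJ)/def2-SVP in the gas phase that comes to 29.3 kcal/mol.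

The blind forecast of 27.0 kcal/mol for the barrier in electronic energy above the minimum at the reactant end of the path at ωB97M-V/def2-TZVP//B3LYP-D3(BJ)/def2-SVP in the gas phase lies 2.3 kcal/mol under the calculated value.

I keep the geometries and change the method. Side by side, the barrier in electronic energy above the minimum at the reactant end of the path in the gas phase, always with the saddle point and the minima on both sides as optimised at B3LYP-D3(BJ)/def2-SVP, comes to 24.5 kcal/mol at B3LYP-D3(BJ)/def2-SVP, 24.8 kcal/mol at B3LYP/6-31G(d), 28.7 kcal/mol at M06-2X/6-31G(d), 27.6 kcal/mol at PBE0-D3(BJ)/def2-SVP and 29.3 kcal/mol at ωB97M-V/def2-TZVP. I measure each one against the method that made the geometries. The first comparison is this one: going from B3LYP-D3(BJ)/def2-SVP to B3LYP/6-31G(d)//B3LYP-D3(BJ)/def2-SVP, in electronic energy in the gas phase, moves the barrier, counted from the minimum at the reactant end of the path, by 0.3 kcal/mol, which counts as about the same. I commit to that and go on. Next, going from B3LYP-D3(BJ)/def2-SVP to M06-2X/6-31G(d)//B3LYP-D3(BJ)/def2-SVP, in electronic energy in the gas phase, raises the barrier, counted from the minimum at the reactant end of the path, by 4.2 kcal/mol. One more remains: going from B3LYP-D3(BJ)/def2-SVP to PBE0-D3(BJ)/def2-SVP//B3LYP-D3(BJ)/def2-SVP, in electronic energy in the gas phase, raises the barrier, counted from the minimum at the reactant end of the path, by 3.1 kcal/mol.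

Last comes the surrounding medium. I start with acetonitrile: going from the gas phase to a conductor-like polarizable continuum model of acetonitrile at B3LYP-D3(BJ)/def2-SVP, in electronic energy, raises the barrier, counted from the minimum at the reactant end of the path, by 1.9 kcal/mol. I stay with acetonitrile: going from the gas phase to the SMD (solvation model based on density) continuum model of acetonitrile at B3LYP-D3(BJ)/def2-SVP, in electronic energy, raises the barrier, counted from the minimum at the reactant end of the path, by 1.9 kcal/mol. Then I switch solvent: going from the gas phase to a conductor-like polarizable continuum model of toluene at B3LYP-D3(BJ)/def2-SVP, in electronic energy, raises the barrier, counted from the minimum at the reactant end of the path, by 1.1 kcal/mol.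

Where does the step lead? The calculation reaches a reaction energy in electronic energy between the minima at the two ends of the path at B3LYP-D3(BJ)/def2-SVP in the gas phase that comes to -0.5 kcal/mol. The better basis brings me to the last figure. The step ends with a reaction energy in electronic energy between the minima at the two ends of the path at ωB97M-V/def2-TZVP//B3LYP-D3(BJ)/def2-SVP in the gas phase that comes to 1.7 kcal/mol.

The blind forecast of -2.0 kcal/mol for the reaction energy in electronic energy between the minima at the two ends of the path at ωB97M-V/def2-TZVP//B3LYP-D3(BJ)/def2-SVP in the gas phase lies 3.7 kcal/mol under the calculated value.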